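The reacting atoms and their neighbours can be read from the drawing `Fc1cccc([N:2]=[N+:4]=[N-:1])c1.C/[CH:9]=[CH:5]\OC(F)(F)F>>C[C@@H:9]1[N:1]=[N:4][N:2](c2cccc(F)c2)[C@@H:5]1OC(F)(F)F`. In the azide, N2 bears the aryl ring, whose fluorine stands meta to that nitrogen; N4 is the central nitrogen and N1 the terminal one. In the alkene, C9 bears a methyl group and C5 bears the oxygen of a trifluoromethyl ether, and these two substituents stand cis on the double bond. Two bonds form, N2-C5 and N1-C9, while C5-C9 and N2-N4 each drop to a single bond. The product holds a ring of five atoms.

The step drawn here, read from left to right, is a 1,3-dipolar cycloaddition of an azide to an alkene.

The forecaster reasoned that distortion of both partners would govern the barrier, offset by the frontier-orbital interaction between them. It expected the oxygen on C5 to raise the filled pi orbital of the alkene. The forecaster thought that the trifluoromethyl group would blunt this donation and leave a much weaker nucleophile than an ordinary alkyl enol ether. The cis arrangement should raise the distortion cost. The meta fluorine should help the azide in its electrophilic role. The forecaster expected a barrier above that of an activated enol ether. It reasoned that converting two pi bonds into two sigma bonds should be strongly exothermic, and that the loss of azide delocalization and the cis substituents would moderate this.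

Here the level is ωB97M-V/def2-TZVP//B3LYP-D3(BJ)/def2-SVP in the gas phase, energies are told in electronic energy and a barrier is measured from the separated molecules, save where something else is named. The calculation gives a barrier that comes to 21.1 kcal/mol above the separated molecules, in electronic energy at ωB97M-V/def2-TZVP//B3LYP-D3(BJ)/def2-SVP in the gas phase. The blind forecast of 22.0 kcal/mol for the barrier in electronic energy above the separated molecules at ωB97M-V/def2-TZVP//B3LYP-D3(BJ)/def2-SVP in the gas phase turned out 0.9 kcal/mol too high, which counts as a hit.

The vibrations enter with the zero-point term, for which the saddle point has a barrier that comes to 21.9 kcal/mol above the separated molecules, in electronic energy with zero-point energy at ωB97M-V/def2-TZVP//B3LYP-D3(BJ)/def2-SVP in the gas phase. Enthalpy brings a barrier that comes to 21.5 kcal/mol above the separated molecules, in enthalpy at ωB97M-V/def2-TZVP//B3LYP-D3(BJ)/def2-SVP in the gas phase. Free energy brings a barrier that comes to 34.7 kcal/mol above the separated molecules, in free energy (harmonic, 1 atm) at ωB97M-V/def2-TZVP//B3LYP-D3(BJ)/def2-SVP in the gas phase. The treatment of low modes after Grimme gives each vibration an entropy between that of a harmonic oscillator and that of a free rotor, closer to the rotor the softer the vibration, while zero-point energy and enthalpy stay harmonic. That treatment yields a barrier that comes to 36.2 kcal/mol above the separated molecules, in free energy (low modes after Grimme, 1 atm) at ωB97M-V/def2-TZVP//B3LYP-D3(BJ)/def2-SVP in the gas phase. The choice of standard state comes next, with a barrier that comes to 32.8 kcal/mol above the separated molecules, in free energy (harmonic, 1 M) at ωB97M-V/def2-TZVP//B3LYP-D3(BJ)/def2-SVP in the gas phase and, for the low modes after Grimme, a barrier that comes to 34.3 kcal/mol above the separated molecules, in free energy (low modes after Grimme, 1 M) at ωB97M-V/def2-TZVP//B3LYP-D3(BJ)/def2-SVP in the gas phase.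

The starting point of the count is a choice as well. The two partners form a complex at the reactant end of the path, and from this minimum the calculation has a barrier that comes to 26.3 kcal/mol above the complex of the two partners, in electronic energy at ωB97M-V/def2-TZVP//B3LYP-D3(BJ)/def2-SVP in the gas phase. The same start in free energy gives a barrier that comes to 28.6 kcal/mol above the complex of the two partners, in free energy (harmonic, 1 M) at ωB97M-V/def2-TZVP//B3LYP-D3(BJ)/def2-SVP in the gas phase. Counted from the complex of the two partners the barrier in electronic energy at B3LYP-D3(BJ)/def2-SVP in the gas phase is 7.5 kcal/mol higher than counted from the separated molecules. One caution: in a basis of this size each partner borrows the other's basis functions once the two are close, which lowers the complex and the transition state by a few kcal/mol against the separated molecules (basis-set superposition).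

The step leads to a reaction energy of -28.1 kcal/mol between the minima at the two ends of the path, in electronic energy at ωB97M-V/def2-TZVP//B3LYP-D3(BJ)/def2-SVP in the gas phase. The geometry method has a reaction energy of -22.9 kcal/mol between the minima at the two ends of the path, in electronic energy at B3LYP-D3(BJ)/def2-SVP in the gas phase. The two sides show a reaction energy of -33.3 kcal/mol between the separate, relaxed molecules of the two sides, in electronic energy at ωB97M-V/def2-TZVP//B3LYP-D3(BJ)/def2-SVP in the gas phase. The blind forecast of -29.0 kcal/mol for the reaction energy in electronic energy between the separate, relaxed molecules of the two sides at ωB97M-V/def2-TZVP//B3LYP-D3(BJ)/def2-SVP in the gas phase turned out 4.3 kcal/mol too high.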